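Two fluorine atoms and an allyl group sit on boron, and a methylene carrying an acetyl group and a doubly bonded methylene sit on the neighbouring nitrogen in the reaction as drawn, `CC(=O)C[N+:2]([B-:1](F)(F)[CH2:7][CH:8]=[CH2:3])=[CH2:4]>>CC(=O)C[N:2]([B:1](F)F)[CH2:4][CH2:3][CH:8]=[CH2:7]`. The step drawn here, read from left to right, is a transfer of the allyl group from boron to the imine carbon within the adduct of an allylborane with an imine, over a ring of six, giving an aminoborane. In the reactant, B1 bears a formal negative charge and has four bonds: to the two fluorines, to N2 and to C7. N2 bears a formal positive charge, and its double bond runs to C4, a methylene end. The allyl chain runs from C7, a methylene, through C8, which bears one hydrogen, to C3, the methylene end of the C3-C8 double bond. C3 and C4 are the two methylene ends that meet: C3-C4 forms, while C7-B1 breaks. C8-C7 rises to a double bond, C3-C8 drops to a single bond and N2-C4 drops to a single bond. In the product `[CH2:7]=[CH:8][CH2:3][CH2:4][N:2](CC(C)=O)[B:1](F)F`, C4 bears C3 as well as N2, C7 is the methylene end of the new double bond, and an uncharged B1 has three bonds, to an uncharged N2 and the two fluorines. Electronic energies in the gas phase, barriers from the reactant at its lowest located minimum; both levels on geometries from B3LYP-D3(BJ)/def2-SVP. The transition state computed for this step is a boat; the chair lies lower in energy. 12.6 kcal/mol at B3LYP-D3(BJ)/def2-SVP, 16.5 kcal/mol at ωB97M-V/def2-TZVP: this step's barrier moves by +3.9 kcal/mol between the two. The 192 steps of its class computed alike show +3.8 kcal/mol in the median for that change, eight of ten between +2.8 kcal/mol and +4.7 kcal/mol: this step lies inside that span. Take the barrier at B3LYP-D3(BJ)/def2-SVP of a next step computed alike and add the median of its class; the barrier at ωB97M-V/def2-TZVP should lie within 1.0 kcal/mol of that: no fewer than eight of ten counted steps lay within the allowance. The bare distance between this step's two barriers is 3.9 kcal/mol; with the median added the sum reads 16.4 kcal/mol and misses by 0.1 kcal/mol: within the allowance. This step belongs to the 192 steps counted.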